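The forecaster pictured a bridge. We write on the board what it saw: `CC[C@H](C)[C@@H](C(=O)O)[N@@H+:6]([C@H](C(=O)NC1CCCCC1)c1ccccc1)[C@:9](C)(Oc1ccccc1)[O-:2].c1c[nH:7][c:10](cc1)=[O:8]>>c1ccc(cc1)O[C@:9]([N:6]([C@H](C(O)=O)[C@H](CC)C)[C@H](C(=O)NC1CCCCC1)c1ccccc1)(C)[OH:2].c1cc[n:7][c:10]([OH:8])c1`. In the substrate N6 carries H6 and a formal positive charge, and O2 on C9 carries a formal negative charge. C9 also bears a methyl group and a phenoxy group. N6 has two further carbon substituents: one carbon with a carboxylic acid group and a sec-butyl group, and one carbon with a phenyl group and a cyclohexylamide group. In the pyridone H7 is bonded to the ring nitrogen N7, and O8 is the carbonyl oxygen on C10. Two bonds form, O2-H7 and H6-O8, and two break, N6-H6 and N7-H7. In the products N6 and O2 carry no formal charge, and O8 is a hydroxyl oxygen on C10.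

What happens here is a proton relay by way of 2-pyridone which converts a zwitterionic tetrahedral adduct into the neutral one.

What can be reasoned from the structures alone? The forecaster reasoned that separated charges around C9 would be poorly stabilised in the gas phase. It judged that neutralising them should release far more energy than the small cost of moving to the hydroxy tautomer. It expected O2 to be a very strong base even with the aryloxy group on C9. The forecaster expected a very early and low-lying saddle point. It reasoned that the pull of O2 should move H7 first. O2-H7 should be close to a formed hydroxyl bond at the transition state and only slightly stretched. The forecaster pictured the remaining motion there as largely that of the ammonium proton. N6-H6 should be moderately stretched beyond its normal length. The forecaster expected a low barrier from all this. It thought that zero-point loss in the two stretching modes would reduce the barrier further.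

Now we turn to the calculation. The origin of the energies and geometries is a neural network potential, OrbMol v2. Barriers start from the minimum at the start of the path, as gas-phase free energy (1 atm, 298 K, Grimme's treatment of low modes); in that minimum the molecules form a single complex. The step carries a -13.8 kcal/mol reaction energy between the path's two minima, with the products still together as one complex. How high is the climb? For the climb we get a 6.2 kcal/mol barrier. The blind guess of 3.5 kcal/mol for the barrier came out 2.7 kcal/mol too low. A single conformer and arrangement of the partners was followed, and a lower one is not ruled out.

Next come the protons themselves. GFN2-xTB yielded the Wiberg bond orders. For the proton that ends on O2 we write up O2-H7 at 0.99 Å at the path's product end. The saddle point has O2-H7 at 1.12 Å at the saddle point. The forecast of 1.12 Å for O2-H7 proved right to the printed digit. On the nitrogen side of that proton we read N7-H7 at 1.04 Å at the path's reactant end and N7-H7 at 1.41 Å at the transition state. Beside these lengths we write O2-H7 with a bond order of 0.56 and N7-H7 with a bond order of 0.30.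

What about the heavy atoms around the two protons? On the board we note C9-O2 with a bond order of 1.11, N6-C9 with a bond order of 0.83 and O8-C10 with a bond order of 1.39.

Now the proton on N6. In the products O8 carries the former H6, with H6-O8 at 0.99 Å at the product end of the path. O2-H7 in the transition state, 1.12 Å, is shorter than H6-O8, 1.51 Å. The bond orders of this proton at the saddle point are H6-O8 with a bond order of 0.19 in the transition structure and N6-H6 with a bond order of 0.67. The reactant has N6-H6 of length 1.04 Å at the reactant end of the path, and the saddle point has an N6-H6 separation of 1.12 Å in the transition structure. The guess of 1.20 Å for N6-H6 came out 0.08 Å too long. The potential approximates ωB97M-V with def2-TZVPD. To match DFT on similar steps, the energy of the saddle point was lowered by three tenths of a kcal/mol. The drawing leaves out a hydrogen bond from the former H6 to a carbonyl oxygen of the substrate, present at the end.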